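Notes to self on the addition of `COC(=O)C[N+:9](=[CH2:8])[O-:4]` to `NC(=O)[CH:1]=[CH2:2]`, giving `COC(=O)C[N:9]1[CH2:8][C@H:1](C(N)=O)[CH2:2][O:4]1`.

Start with what sits where. In the first molecule C8 is a bare methylene end, drawn with a double bond to N9. N9 carries the formal positive charge, O4 the formal negative charge, and the remaining substituent on N9 is a methylene group that leads to a methyl ester. In the second molecule C2 is the unsubstituted methylene end of the alkene, and C1 bears the primary amide group. In the product ring the amide carbon C1 is joined to C8, and the free end C2 is joined to O4. The amide therefore ends up on the ring carbon that is not next to oxygen.

Bond bookkeeping: C8-C1 forms and O4-C2 forms. C8-N9 drops to a single bond, and C1-C2 drops to a single bond. The product ring has five members: N9, C8, C1, C2, O4. At the saddle point the reacting atoms likewise make a ring of five atoms, and the geometry is endo, with the amide carbonyl group s-cis to the C1-C2 double bond.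

Questions to carry along the path. Does the ring close in one go, or is there a stop on the way? Where on the path does the transition state lie? How high is it? At what point does each new bond reach the middle of its change?

Conventions before any numbers: the bond orders are of Wiberg's kind, in the IAO basis, and what follows is electronic energy at B3LYP-D3(BJ)/def2-SVP in the gas phase wherever nothing else is named, with each barrier counted from the complex of the two partners.

On the overall form, the path has a single stage.

Now the reactant end, where the thing to look at is the gap between the two carbon ends and the gap between oxygen and C2: at 4% of the stretch of the path in which the bonds change the electronic energy at B3LYP-D3(BJ)/def2-SVP in the gas phase is 3.1 kcal/mol above the complex of the two partners, with C8-C1 at 2.83 Å (bond order 0.05), O4-C2 at 2.49 Å (0.09).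

Next thing to find is the top of the profile. In the calculation the transition state comes at 54% of the stretch of the path in which the bonds change, and judged by how far the bond changes have come, the transition state is early. The geometry to keep in mind for the saddle point: at 54% of the stretch of the path in which the bonds change the electronic energy at B3LYP-D3(BJ)/def2-SVP in the gas phase is 10.9 kcal/mol above the complex of the two partners, with C8-C1 at 2.24 Å (bond order 0.34), O4-C2 at 1.98 Å (0.43).

As a height, the computed profile has a barrier of 10.9 kcal/mol in electronic energy above the complex of the two partners at B3LYP-D3(BJ)/def2-SVP in the gas phase. A single-point energy on the same geometry gives a barrier of 12.8 kcal/mol in electronic energy above the complex of the two partners at ωB97M-V/def2-TZVP//B3LYP-D3(BJ)/def2-SVP in the gas phase.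

Beyond the top, the midpoints of the two new bonds: O4-C2 reaches half of its change at 58% of the stretch of the path in which the bonds change, and C8-C1 reaches half of its change at 63% of that stretch.

Finally the product end, looking again at the same two distances and at the energy: at 98% of the stretch of the path in which the bonds change the electronic energy at B3LYP-D3(BJ)/def2-SVP in the gas phase is 15.6 kcal/mol below the complex of the two partners, with C8-C1 at 1.69 Å (bond order 0.88), O4-C2 at 1.52 Å (0.90).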